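Two bonds form in `CC(=O)OC[C:8](=[C:9]=[O:10])[C:5](C)=[O:7].C1C[C:2](=[O:4])C1>>CC(=O)OC[C:8]1=[C:5](C)[O:7][C:2]2(CCC2)[O:4][C:9]1=[O:10]`: O7-C2 and C9-O4, and no bond breaks outright. The bonding around them changes as well. C2-O4 drops to a single bond, O7-C5 drops to a single bond, C8-C9 drops to a single bond, and C5-C8 rises to a double bond. Reading the drawing as a synthetic chemist, I see O7, the ketone oxygen on C5, joined to the carbonyl carbon C2 of the four-membered ketone, while O4 of that same carbonyl ends up on the ketene carbon C9. The product as drawn carries a new six-membered ring, joined through one spiro carbon to the four-membered ring. The new ring runs C8, C5, O7, C2, O4, C9. C8 keeps its side chain with the ester group, and C5 keeps its methyl group. As drawn, from left to right, this step is a [4+2] cycloaddition of an alpha-oxoketene with a carbonyl compound to a 1,3-dioxin-4-one.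

The saddle point and the minima on both sides were optimised at B3LYP-D3(BJ)/def2-SVP, and each other level here is a single point on those structures. That leaves plain questions for anyone planning this step. How high is the barrier for making O7-C2 and C9-O4? How far does that number differ at M06-2X/def2-TZVP and at PBE0-D3(BJ)/def2-TZVP? And how much energy does the step release?

What follows is electronic energy at B3LYP-D3(BJ)/def2-SVP in the gas phase wherever nothing else is named, with each barrier counted from the separated molecules. The change of level comes ahead of the barriers themselves. In the calculation, set against B3LYP-D3(BJ)/def2-SVP, M06-2X/def2-TZVP//B3LYP-D3(BJ)/def2-SVP raises the barrier, counted from the separated molecules, by 5.5 kcal/mol, both in electronic energy in the gas phase. With the other single point, set against B3LYP-D3(BJ)/def2-SVP, PBE0-D3(BJ)/def2-TZVP//B3LYP-D3(BJ)/def2-SVP raises the barrier, counted from the separated molecules, by 4.6 kcal/mol, both in electronic energy in the gas phase.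

Now the height of the barrier for this pair of molecules. As computed, keeping the structures of the saddle point and of the minima on both sides as B3LYP-D3(BJ)/def2-SVP gave them, the barrier in electronic energy above the separated molecules in the gas phase is 1.4 kcal/mol at B3LYP-D3(BJ)/def2-SVP, 6.9 kcal/mol at M06-2X/def2-TZVP and 6.0 kcal/mol at PBE0-D3(BJ)/def2-TZVP.

The far end of the path is the product against the separated starting materials. Here the calculation has a reaction energy in electronic energy between the separate, relaxed molecules of the two sides at B3LYP-D3(BJ)/def2-SVP in the gas phase that comes to -30.7 kcal/mol. The single points give a reaction energy in electronic energy between the separate, relaxed molecules of the two sides at M06-2X/def2-TZVP//B3LYP-D3(BJ)/def2-SVP in the gas phase that comes to -31.1 kcal/mol. Beside it stands a reaction energy in electronic energy between the separate, relaxed molecules of the two sides at PBE0-D3(BJ)/def2-TZVP//B3LYP-D3(BJ)/def2-SVP in the gas phase that comes to -31.0 kcal/mol.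

One more starting point belongs in the reading. The two partners also settle into a complex ahead of the saddle point, and from that complex the optimised structures give a 7.7 kcal/mol barrier in electronic energy above the complex of the two partners at B3LYP-D3(BJ)/def2-SVP in the gas phase. Counted from the complex of the two partners the barrier in electronic energy at B3LYP-D3(BJ)/def2-SVP in the gas phase is 6.3 kcal/mol higher than counted from the separated molecules. The depth of the complex is no sharp number here: in a double-zeta basis close partners borrow each other's basis functions, and that lowers both the complex and the transition state by a few kcal/mol against the separated molecules.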